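Notes to self, groups at the reacting atoms: in `CC[C:1]#[N+:7][N-:3]C` C1 carries an ethyl group and N3 a methyl group, and in `CCS(=O)(=O)[C:5]#[N:6]` C5 carries an ethylsulfonyl group, attached through sulfur. The whole step as drawn: `CC[C:1]#[N+:7][N-:3]C.CCS(=O)(=O)[C:5]#[N:6]>>CCS(=O)(=O)[c:5]1[n:3](C)[n:7][c:1](CC)[n:6]1`. The step drawn here, read from left to right, is a 1,3-dipolar cycloaddition of a nitrile imine to a cyano group. The left side is two separate molecules. One is a chain of three atoms, C1, N7 and N3, with C1 triply bonded to N7, a formal plus on N7 and a formal minus on N3. The other is a sulfone whose cyano group has C5 triply bonded to N6, and N6 is a terminal nitrogen with no substituent. The right side is one molecule, `CC[c:1]1[n:6][c:5](S(=O)(=O)CC)[n:3](C)[n:7]1`, with a five-membered ring of two carbons and three nitrogens and no formal charges. Two bonds are new: C1-N6 forms between the carbon end of the chain and the cyano nitrogen, and N3-C5 forms between the nitrogen end of the chain and the cyano carbon. No bond is gone outright. C1-N7 and N6-C5 are each drawn triple on the left and stand as ring bonds on the right. In this class two molecules become one; a reaction energy here is the product side's energy less the reactant side's, taken between the separate, relaxed molecules of the two sides; a single level serves throughout, B3LYP-D3(BJ)/def2-SVP in the gas phase, for geometries and harmonic frequencies too. This step has an electronic reaction energy of -98.5 kcal/mol; with zero-point energy it stands at -93.0 kcal/mol: a correction of +5.5 kcal/mol. Zero-point energy is what vibrations hold even at absolute zero; two molecules end as one, so free motion has turned into further vibrations, and the product side holds more zero-point energy. Across all classes, over 22,029 computed steps in which two molecules become one (none larger than 28 non-hydrogen atoms), around a median of +4.5 kcal/mol, four in five of the corrections lie from +3.4 kcal/mol to +5.6 kcal/mol; for a step whose class is not counted, that gives: electronic reaction energy plus 4.5 kcal/mol, margin 1.1 kcal/mol. That margin comes from the classes counted, most of them cycloadditions, and holds less often outside them. Among 63 counted steps of this class the median correction is +5.4 kcal/mol; +5.0 kcal/mol to +6.5 kcal/mol holds four in five; this step's own correction lies inside that range. For a further step of the class: add 5.4 kcal/mol to its electronic reaction energy to obtain the one with zero-point energy; margin 1.1 kcal/mol, that range's farthest reach from its median; a margin here is on the correction alone, not on the reaction energy's own accuracy. Worked on this step, the rule by the count of molecules gives -94.0 kcal/mol; computed: -93.0 kcal/mol; 1.0 kcal/mol apart, inside the count's margin of 1.1 kcal/mol. The class's rule on this step: -98.5 kcal/mol plus 5.4 kcal/mol gives -93.1 kcal/mol, 0.1 kcal/mol from the computed -93.0 kcal/mol, inside the class's margin of 1.1 kcal/mol; on this step the class's rule is the closer of the two.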